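`C[C:2](=[CH:9][CH-:7][N+:8](c1ccc([N+](=O)[O-])cc1)=[CH2:4])[CH3:1]`

Read from the drawing, the reacting atoms are a methyl carbon, C1, on C2 and a methylene carbon, C4, on the positively charged nitrogen N8: `C[C:2](=[CH:9][CH-:7][N+:8](c1ccc([N+](=O)[O-])cc1)=[CH2:4])[CH3:1]>>C[C:2](/[CH:9]=[CH:7]\[N:8](c1ccc([N+](=O)[O-])cc1)[CH3:4])=[CH2:1]`. As drawn, from left to right, this step is a [1,6] shift of hydrogen from a methyl group, cis to the dipole on the far carbon of the vinyl group, to the methylene end of a vinyl azomethine ylide, giving an N-methyl-1-aminodiene. C1 bears three hydrogens, one of them H1, and is joined to C2, which also carries a second methyl group and is doubly bonded to C9. C9 bears one hydrogen and is singly bonded to C7, the carbon with the formal negative charge. C7 bears one hydrogen and is joined to N8. N8 carries the formal positive charge, a para-nitrophenyl group and a double bond to C4, which bears two hydrogens. The atoms C1, C2, C9, C7, N8 and C4 form an unbranched chain of six, with H1 on C1 at one terminus. Along this chain the H1-C1 bond breaks and the H1-C4 bond forms. C1-C2 rises to a double bond, C2-C9 drops to a single bond, C9-C7 rises to a double bond, and N8-C4 drops to a single bond. The product carries C4 as a methyl group on a neutral N8, C1 as a methylene end, and C2 and N8 cis across C9-C7. In this class one molecule passes through the saddle point; level, geometries and harmonic frequencies: B3LYP-D3(BJ)/def2-SVP, gas phase; both barriers count from the reactant at its lowest located minimum. To the electronic barrier is added the change in zero-point energy, the energy that a molecule's vibrations keep even at absolute zero. This step has an electronic barrier of 3.6 kcal/mol; with zero-point energy it stands at 2.4 kcal/mol: a correction of -1.2 kcal/mol. Four in five of 127 counted steps of the class show a correction from -2.1 kcal/mol to -1.2 kcal/mol, median -1.6 kcal/mol; this step's correction lies at the upper end of that range. Once 1.6 kcal/mol was taken off, the electronic barrier came within the margin, 0.5 kcal/mol, of the barrier with zero-point energy in at least four of five counted steps; estimate a further step likewise. Here: 3.6 kcal/mol less 1.6 kcal/mol leaves 2.0 kcal/mol, against 2.4 kcal/mol computed: 0.4 kcal/mol apart, inside the margin.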